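Take the structures as drawn and look at which groups sit on or next to the reacting atoms: `O=c1o[cH:8][cH:1][c:2](C(F)(F)F)[cH:9]1.CO[C:3]#[C:5]C>>CO[C:3]1=[C:5](C)[C@@H:8]2OC(=O)[C@H:9]1[C:2](C(F)(F)F)=[CH:1]2`. The step drawn here, read from left to right, is a Diels-Alder reaction of a 2-pyrone with an alkyne.

Start with the pyrone, `O=c1[cH:9][c:2](C(F)(F)F)[cH:1][cH:8]o1`. It is a six-membered ring of five carbons and one oxygen, with a carbonyl group at the carbon between the ring oxygen and C9. What do you find at its four reacting carbons? C8 bears a hydrogen and is bonded to the ring oxygen. C1 bears a hydrogen. C2 bears the trifluoromethyl group. C9 bears a hydrogen and is bonded to the carbonyl carbon. Written with localised bonds, the ring has double bonds at C1-C8 and C9-C2 and a single bond at C2-C1.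

Now the alkyne, `C[C:5]#[C:3]OC`. Its triple bond joins C3 and C5. C3 bears the methoxy group, attached through its oxygen, and C5 bears the methyl group. Neither carbon has a hydrogen.

Which bonds change? Two bonds form: C9-C3 and C8-C5. You can see what that pairs up: the methoxy-bearing carbon of the alkyne joins the ring carbon next to the carbonyl carbon, and the methyl-bearing carbon joins the ring carbon next to the ring oxygen. C1-C8 drops to a single bond, and so does C9-C2. C2-C1 rises to a double bond. C3-C5 drops from a triple to a double bond. Does anything break? No bond breaks in this step.

And the product, `CO[C:3]1=[C:5](C)[C@H:8]2[CH:1]=[C:2](C(F)(F)F)[C@@H:9]1C(=O)O2`? New in it is a six-membered ring of carbons, C3, C5, C8, C1, C2 and C9, spanned from C8 to C9 by an ester bridge made of the former ring oxygen and carbonyl group. C8 and C9 are now saturated carbons, each keeping one hydrogen.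

B3LYP-D3(BJ)/def2-SVP for energies, geometries and harmonic frequencies alike, ideal gases at 298.15 K and 1 atm each; in this class two molecules meet at the saddle point, and barriers count from the separated molecules. From electronic to Gibbs free energy a barrier adds three changes: zero-point energy, thermal enthalpy, and entropy times minus the temperature. In electronic energy 17.9 kcal/mol, in free energy 32.4 kcal/mol: this reaction's correction comes to +14.5 kcal/mol. The entropy term alone comes to +14.2 kcal/mol: at the saddle point two molecules move as one unit, and free motion has turned into vibration. 157 reactions of the class are counted: their median correction is +13.5 kcal/mol, and four of five run from +12.4 kcal/mol to +14.8 kcal/mol; here it lies inside that range. For a further reaction of the class: its electronic barrier plus 13.5 kcal/mol, margin 1.3 kcal/mol: enough in at least four of five counted reactions. For this reaction the sum is 31.4 kcal/mol, the computed barrier 32.4 kcal/mol: a gap of 1.0 kcal/mol, inside the margin.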